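Question: for the rearrangement `CC(C)C/[CH:9]=[CH:8]\[O:7][CH2:3]/[CH:4]=[CH:6]/C>>CC(C)C[C@@H:9]([C@@H:6](C)[CH:4]=[CH2:3])[CH:8]=[O:7]`, what does "the barrier" mean, and which numbers can be quoted for one and the same saddle point?

Answer. The bonds change in a ring of six atoms at the transition state: C9, C8, O7, C3, C4 and C6, and the calculation finds this ring in a chair shape. In the reactant `CC(C)C/[CH:9]=[CH:8]\[O:7][CH2:3]/[CH:4]=[CH:6]/C` the oxygen O7 links a vinyl carbon, C8, to an allylic methylene carbon, C3. C9-C6 forms and O7-C3 breaks. Around the ring the other four bonds exchange their character. C8-O7 rises to a double bond, which gives the aldehyde group of the product `CC(C)C[C@@H:9]([C@@H:6](C)[CH:4]=[CH2:3])[CH:8]=[O:7]`. C3-C4 rises to a double bond and becomes the terminal vinyl group. C9-C8 drops to a single bond. C4-C6 drops to a single bond. C9 and C6 become the two neighbouring stereocentres of the product. Only one molecule takes part, so there is no complex of two partners to count from.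

How high is the saddle point above the reactant, and how does the number depend on where the count starts, on the level and on the medium? A convention comes ahead of any energy: unless something else is named, an energy here is an electronic energy at ωB97M-V/def2-TZVP on geometries from B3LYP-D3(BJ)/def2-SVP in the gas phase, and a barrier is counted from the reactant at its lowest located minimum. Under this convention the step has a barrier in electronic energy above the reactant at its lowest located minimum at ωB97M-V/def2-TZVP//B3LYP-D3(BJ)/def2-SVP in the gas phase that comes to 31.8 kcal/mol.

The starting point of the count is taken up next. Following the path back from the saddle point leads to a minimum of its own, and from there the calculation yields a barrier in electronic energy above the minimum at the reactant end of the path at ωB97M-V/def2-TZVP//B3LYP-D3(BJ)/def2-SVP in the gas phase that comes to 31.8 kcal/mol.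

Now the level of theory: with the saddle point and the minima on both sides kept as optimised at B3LYP-D3(BJ)/def2-SVP, the barrier in electronic energy above the reactant at its lowest located minimum in the gas phase comes to 25.9 kcal/mol at B3LYP-D3(BJ)/def2-SVP, 32.2 kcal/mol at M06-2X/6-31G(d), 32.9 kcal/mol at ωB97X-D/def2-SVP, 31.9 kcal/mol at ωB97X-D/def2-TZVP and 31.8 kcal/mol at ωB97M-V/def2-TZVP. As shifts against the level of the geometry, set against B3LYP-D3(BJ)/def2-SVP, M06-2X/6-31G(d)//B3LYP-D3(BJ)/def2-SVP raises the barrier, counted from the reactant at its lowest located minimum, by 6.3 kcal/mol, both in electronic energy in the gas phase. Likewise, set against B3LYP-D3(BJ)/def2-SVP, ωB97X-D/def2-SVP//B3LYP-D3(BJ)/def2-SVP raises the barrier, counted from the reactant at its lowest located minimum, by 7.0 kcal/mol, both in electronic energy in the gas phase. With the triple-zeta basis, set against B3LYP-D3(BJ)/def2-SVP, ωB97X-D/def2-TZVP//B3LYP-D3(BJ)/def2-SVP raises the barrier, counted from the reactant at its lowest located minimum, by 6.0 kcal/mol, both in electronic energy in the gas phase.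

The medium comes at the end, with two solvents in two continuum models each. For toluene, going from the gas phase to a conductor-like polarizable continuum model of toluene at B3LYP-D3(BJ)/def2-SVP, in electronic energy, moves the barrier, counted from the reactant at its lowest located minimum, by 0.7 kcal/mol, which counts as about the same. In the other model of toluene, going from the gas phase to the SMD (solvation model based on density) continuum model of toluene at B3LYP-D3(BJ)/def2-SVP, in electronic energy, moves the barrier, counted from the reactant at its lowest located minimum, by 0.0 kcal/mol, which counts as about the same. For acetonitrile, going from the gas phase to a conductor-like polarizable continuum model of acetonitrile at B3LYP-D3(BJ)/def2-SVP, in electronic energy, lowers the barrier, counted from the reactant at its lowest located minimum, by 1.3 kcal/mol. Finally, going from the gas phase to the SMD (solvation model based on density) continuum model of acetonitrile at B3LYP-D3(BJ)/def2-SVP, in electronic energy, moves the barrier, counted from the reactant at its lowest located minimum, by 0.6 kcal/mol, which counts as about the same.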